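Let us start with the bonds, and you can read them off the drawing: `CC[C:1]#[N+:9][N-:5]C.CS[C:7]#[C:8]C>>CC[c:1]1[n:9][n:5](C)[c:7](SC)[c:8]1C`. Which bonds have to be made? Two of them: C1-C8 forms, and N5-C7 forms. And which have to be broken? You find none that parts completely: every pair of atoms bonded on the left stays bonded on the right. Walk along the chain on the left. C1 carries the ethyl group and is joined to N9, N9 is joined to N5, and N5 carries a methyl group. N9 bears the formal plus charge and N5 the formal minus charge. In the other molecule, C7 carries the sulfur with its methyl group, C8 carries a plain methyl group, and C7 and C8 share the triple bond. Join C1 to C8 and N5 to C7, and C1, N9, N5, C7 and C8 make up the five-membered ring of the product.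

The step drawn here, read from left to right, is a 1,3-dipolar cycloaddition of a nitrile imine to an alkyne.

Where do the structures come from? The saddle point and the minima on both sides were optimised at B3LYP-D3(BJ)/def2-SVP, and every other level you meet today is a single point on those geometries. That leaves you two questions. How high is the barrier? And how far does the number differ from one level to another?

The setting, unless another is named: electronic energy, B3LYP-D3(BJ)/def2-SVP, the gas phase, with a barrier measured from the separated molecules. On that footing the calculation arrives at a barrier that comes to 3.8 kcal/mol in electronic energy above the separated molecules at B3LYP-D3(BJ)/def2-SVP in the gas phase.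

Now take the four other levels, one name after another. The next single point delivers a barrier that comes to 5.7 kcal/mol in electronic energy above the separated molecules at M06-2X/6-31G(d)//B3LYP-D3(BJ)/def2-SVP in the gas phase. With the other basis set under that name, you have a barrier that comes to 8.9 kcal/mol in electronic energy above the separated molecules at M06-2X/def2-TZVP//B3LYP-D3(BJ)/def2-SVP in the gas phase. Turn to the second name, and you read a barrier that comes to 7.2 kcal/mol in electronic energy above the separated molecules at ωB97X-D/def2-SVP//B3LYP-D3(BJ)/def2-SVP in the gas phase. The last of the four leaves you with a barrier that comes to 9.8 kcal/mol in electronic energy above the separated molecules at ωB97X-D/def2-TZVP//B3LYP-D3(BJ)/def2-SVP in the gas phase.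

What about the far end of the step? How much energy lies between the two sides? You begin with a reaction energy that comes to -110.1 kcal/mol in electronic energy between the separate, relaxed molecules of the two sides at B3LYP-D3(BJ)/def2-SVP in the gas phase. In the same order you then meet a reaction energy that comes to -115.1 kcal/mol in electronic energy between the separate, relaxed molecules of the two sides at M06-2X/6-31G(d)//B3LYP-D3(BJ)/def2-SVP in the gas phase. After it stands a reaction energy that comes to -106.5 kcal/mol in electronic energy between the separate, relaxed molecules of the two sides at M06-2X/def2-TZVP//B3LYP-D3(BJ)/def2-SVP in the gas phase. The second name brings a reaction energy that comes to -118.7 kcal/mol in electronic energy between the separate, relaxed molecules of the two sides at ωB97X-D/def2-SVP//B3LYP-D3(BJ)/def2-SVP in the gas phase. The closing entry is a reaction energy that comes to -109.2 kcal/mol in electronic energy between the separate, relaxed molecules of the two sides at ωB97X-D/def2-TZVP//B3LYP-D3(BJ)/def2-SVP in the gas phase.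

Now hold each barrier against the one from the level of the geometries, in the same order. How far apart are they? For the first single point, set against B3LYP-D3(BJ)/def2-SVP, M06-2X/6-31G(d)//B3LYP-D3(BJ)/def2-SVP raises the barrier, counted from the separated molecules, by 1.9 kcal/mol; both barriers are in electronic energy in the gas phase. For the second, set against B3LYP-D3(BJ)/def2-SVP, M06-2X/def2-TZVP//B3LYP-D3(BJ)/def2-SVP raises the barrier, counted from the separated molecules, by 5.1 kcal/mol; both barriers are in electronic energy in the gas phase. For the third, set against B3LYP-D3(BJ)/def2-SVP, ωB97X-D/def2-SVP//B3LYP-D3(BJ)/def2-SVP raises the barrier, counted from the separated molecules, by 3.4 kcal/mol; both barriers are in electronic energy in the gas phase. And for the fourth, set against B3LYP-D3(BJ)/def2-SVP, ωB97X-D/def2-TZVP//B3LYP-D3(BJ)/def2-SVP raises the barrier, counted from the separated molecules, by 6.0 kcal/mol; both barriers are in electronic energy in the gas phase.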